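Let us begin with what the forecaster could see. It had the structures, the bonds that change, the level and the medium in front of it, and it had no number from the calculation. We write the step on the board: `C[S:5]C.CC[C@@H:4](C)[F:8]>>CC[C@H:4](C)[S+:5](C)C.[F-:8]`. The step drawn here, read from left to right, is a bimolecular alkylation of a sulfide by an alkyl halide to a sulfonium salt. Partner A is `C[S:5]C`, which bears S5, and partner B is `CC[C@@H:4](C)[F:8]`, which bears C4 and F8.

Reading the drawing, S5 carries two methyl groups. C4 carries a methyl group, an ethyl group, a hydrogen and F8. S5-C4 forms and C4-F8 breaks. Two neutral molecules stand on the left, and a sulfonium cation and a fluoride anion stand on the right.

The forecaster argued that making a separated pair of charges from two neutral molecules would be costly. The forecaster reasoned that fluoride would be a very poor leaving group, and it reasoned that the short and strong carbon-fluorine bond would make the step hard. The forecaster thought that a secondary carbon would be a harder target for sulfur than a primary one. The forecaster concluded that the barrier would stand above those of substitutions with heavier halides. The forecaster reasoned that a strongly uphill step should have a transition state resembling the sulfonium product. The forecaster expected C4-F8 to be stretched well past its normal length and S5-C4 to be fairly well advanced. The forecaster concluded that the transition state would be late.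

Now we turn to the calculation, and we ask how high the climb is. Unless something else is named, an energy here is an enthalpy at PBE0-D3(BJ)/def2-TZVP on geometries from B3LYP-D3(BJ)/ma-def2-SVP (with p functions on hydrogen) in a conductor-like polarizable continuum model of acetonitrile, and a barrier is counted from the separated molecules; the geometries were optimised in that medium too. The two sides of the step come out with a reaction energy in enthalpy between the separate, relaxed molecules of the two sides at PBE0-D3(BJ)/def2-TZVP//B3LYP-D3(BJ)/ma-def2-SVP (with p functions on hydrogen) in a conductor-like polarizable continuum model of acetonitrile that comes to 24.5 kcal/mol. The electronic profile has a barrier of 28.2 kcal/mol in electronic energy above the separated molecules at B3LYP-D3(BJ)/ma-def2-SVP (with p functions on hydrogen) in a conductor-like polarizable continuum model of acetonitrile. The enthalpy profile has a barrier of 35.8 kcal/mol in enthalpy above the separated molecules at PBE0-D3(BJ)/def2-TZVP//B3LYP-D3(BJ)/ma-def2-SVP (with p functions on hydrogen) in a conductor-like polarizable continuum model of acetonitrile. The blind forecast of 38.0 kcal/mol for the barrier in enthalpy above the separated molecules at PBE0-D3(BJ)/def2-TZVP//B3LYP-D3(BJ)/ma-def2-SVP (with p functions on hydrogen) in a conductor-like polarizable continuum model of acetonitrile was 2.2 kcal/mol too high.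

Where does the climb go? We look at the cost of reshaping each partner: the electronic distortion energy of partner A at B3LYP-D3(BJ)/ma-def2-SVP (with p functions on hydrogen) in a conductor-like polarizable continuum model of acetonitrile, 0.3 kcal/mol, is smaller than that of partner B, 42.6 kcal/mol. Against that stands an electronic interaction energy of -14.6 kcal/mol between the two distorted partners at the transition state at B3LYP-D3(BJ)/ma-def2-SVP (with p functions on hydrogen) in a conductor-like polarizable continuum model of acetonitrile. On the orbital side of the board, the gap from the HOMO of partner A to the LUMO of partner B at B3LYP-D3(BJ)/ma-def2-SVP (with p functions on hydrogen), 6.7 eV, is smaller than the gap from the HOMO of partner B to the LUMO of partner A at B3LYP-D3(BJ)/ma-def2-SVP (with p functions on hydrogen), 9.2 eV.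

What does the saddle point look like? It has a single imaginary frequency of 364i cm-1. On the sulfur side, the optimised structure has S5-C4 measuring 2.51 Å at the transition state, and the finished bond has S5-C4 measuring 1.86 Å at the product end of the path. The blind forecast of 2.35 Å for S5-C4 at the transition state was 0.16 Å too short. On the fluorine side, we write down C4-F8 measuring 1.43 Å at the reactant end of the path and then C4-F8 measuring 2.19 Å at the transition state. For this departing atom, the forecast of 2.05 Å for C4-F8 was 0.14 Å too short, which counts as a hit.

We turn to the electrons, where the bond orders are of Wiberg's kind, in the IAO basis and the charges are IAO charges, at B3LYP-D3(BJ)/ma-def2-SVP (with p functions on hydrogen). We set S5 with a charge of 0.04 e at the reactant end of the path beside S5 with a charge of 0.27 e at the transition state. For fluorine we set F8 with a charge of -0.39 e at the reactant end of the path beside F8 with a charge of -0.82 e at the transition state. Between the molecules, partner A has given up 0.31 e of charge at the transition state, and partner B has taken up 0.31 e of charge at the transition state.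

The saddle point also shows S5-C4 with a bond order of 0.39 at the transition state and C4-F8 with a bond order of 0.21. S5-C4 has made 42% of its change in bond order, and C4-F8 has made 76% of its change in bond order. The two forming and breaking bonds have made 59% of their change in bond order on average. As for the look of the saddle point, the blind forecast that the transition state would be late does not hold: the transition state is central.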